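`C[C@H:6]1[C:7](=[O:1])[CH2:4][CH:9]=[C:3]1C(F)(F)F>>C/[CH:6]=[C:3](/C(F)(F)F)[CH:9]=[CH2:4].[C-:7]#[O+:1]`

`C[C@@H:6]1[C:7](=[O:1])[CH2:4][CH:9]=[C:3]1c1ccc(Cl)cc1>>C/[CH:6]=[C:3](/c1ccc(Cl)cc1)[CH:9]=[CH2:4].[C-:7]#[O+:1]`

The two reactions shown share their class: either one, taken from left to right as drawn, is a cheletropic loss of carbon monoxide from a cyclic ketone to a diene.

Both reactions have a five-membered ring ketone on the left-hand side and two molecules on the right-hand side. In the ring on the left, the carbonyl carbon C7 carries O1 and is bonded to C6, which bears a methyl group, and to the methylene carbon C4; C4 is joined to C9, C9 is double-bonded to C3, and C3 is bonded to C6. On the right-hand side stand an open-chain diene and carbon monoxide, made up of C7 and O1. C6-C7 breaks and C4-C7 breaks. C6-C3 rises to a double bond, C9-C4 rises to a double bond, and C3-C9 drops to a single bond. C7-O1, a double bond on the left, is a triple bond on the right. The one group changed stands on C3: the trifluoromethyl member has a trifluoromethyl group there, the 4-chlorophenyl member a 4-chlorophenyl group. On the left, this group sits directly on C3, an atom whose bonds change, and next to C6 and C9. On the right, it sits on the same atom, now the diene carbon between C6 and C9.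

Reaction energies are ranked with their signs, the more negative being the lower, and not ranked at 1.0 kcal/mol or less apart; reactants and products keep their gas-phase structures, and the solvent model is applied to these in a single-point calculation; neither the kind of energy nor the level changes: each number is an electronic reaction energy at B3LYP-D3(BJ)/def2-SVP; a reaction energy is, for both members, the difference between the separate, relaxed molecules of the two sides, left-hand side subtracted from right-hand side. The reaction energies in the gas phase are 30.0 kcal/mol (the trifluoromethyl member) and 31.6 kcal/mol (the 4-chlorophenyl member): the trifluoromethyl member is lower in reaction energy by 1.6 kcal/mol. For the reaction energy in a conductor-like polarizable continuum model of acetonitrile the calculation returns 31.7 kcal/mol for the trifluoromethyl member and 34.1 kcal/mol for the 4-chlorophenyl member; the two differ by 2.4 kcal/mol, with the trifluoromethyl member the lower. Subtracting the trifluoromethyl member's reaction energy from the 4-chlorophenyl member's gives the energy of a formal exchange: the 4-chlorophenyl member's reaction forwards, the trifluoromethyl member's backwards. The trifluoromethyl member's reaction energy shifts by +1.7 kcal/mol between the gas phase and the conductor-like model of acetonitrile; the 4-chlorophenyl member's shifts by +2.5 kcal/mol; the difference between the two changes by 0.8 kcal/mol, from +1.6 kcal/mol to +2.4 kcal/mol. From 264 reactions of this class 320 pairs were formed and counted: signs aside, the median is 2.3 kcal/mol for a reaction energy's shift and 0.4 kcal/mol for a difference's change, and 0.9 kcal/mol bounds the change in eight pairs out of ten; of 192 pairs with a lower member in the gas phase, that member is still the lower in the conductor-like model of acetonitrile in 175, the other one in none, and the call is too close in 17; this pair was itself counted. If a further pair from the class is to be judged, no correction is applied: the difference in the gas phase is taken over in the conductor-like model of acetonitrile, and eight times out of ten that misses by 0.9 kcal/mol or less; the ranking is kept in 175 of 192 ranked pairs; the 0.4 kcal/mol of a difference compares with 2.3 kcal/mol for a reaction energy on its own: at least double; the counts compare one setting with the other and give no verdict on the continuum model. Held against that rule, this pair's difference changes by 0.8 kcal/mol, within the rule's 0.9 kcal/mol; the trifluoromethyl member stays the lower member, in the gas phase and in the conductor-like model of acetonitrile.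

How often such an estimate holds was counted on some computed cases of the class; for further cases it may hold less often.

The gas-phase reaction energies are better taken from ωB97M-V/def2-TZVP, which on the same geometries gives +25.4 kcal/mol for the trifluoromethyl member and +26.6 kcal/mol for the 4-chlorophenyl member.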